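Which groups sit at the reacting atoms of `N=[C:1]=[NH:4].[O:8]=[CH:9][OH:5]>>N=[C:1]([NH2:4])[O:8][CH:9]=[O:5]`? In the carbodiimide `N=[C:1]=[NH:4]`, C1 is the central carbon, doubly bonded to N4 and to a second, unlabelled nitrogen, and each nitrogen bears one hydrogen. In the acid `[O:8]=[CH:9][OH:5]`, C9 bears one hydrogen, the carbonyl oxygen O8 and the hydroxyl oxygen O5, and O5 holds H5.

As drawn, from left to right, this step is an addition of a carboxylic acid to a carbodiimide over a ring of six, giving the O-acylisourea.

Which bonds change between the named atoms? O5-H5 breaks, N4-H5 forms, and C1-O8 forms. N4-C1 drops to a single bond, O8-C9 drops to a single bond, and C9-O5 rises to a double bond.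

What is new in the product `N=[C:1]([NH2:4])[O:8][CH:9]=[O:5]`? C1 now bears O8, the oxygen bridge to C9, and N4 is an amino nitrogen with two hydrogens.

Gas phase, electronic energies, barriers from the separated molecules; the geometries come from B3LYP-D3(BJ)/def2-SVP. 4.2 kcal/mol at B3LYP-D3(BJ)/def2-SVP, 9.7 kcal/mol at B3LYP-D3(BJ)/def2-TZVP: this step's barrier moves by +5.5 kcal/mol between the two. Computed alike, 53 steps of its class show a median move of +5.5 kcal/mol; the middle eight tenths reach from +5.0 kcal/mol to +6.2 kcal/mol: this step lies inside that span. The barrier at B3LYP-D3(BJ)/def2-TZVP of a next step computed alike is estimated by its barrier at B3LYP-D3(BJ)/def2-SVP with the class's median added, give or take 0.7 kcal/mol: eight of ten or more of the steps counted came within the allowance. Two distances for this step: 5.5 kcal/mol between its barriers at B3LYP-D3(BJ)/def2-SVP and at B3LYP-D3(BJ)/def2-TZVP as they stand, 0.0 kcal/mol once the median is added (9.7 kcal/mol): the latter is within the allowance. This step is one of the 53 steps counted.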